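The forecaster had the drawn structures, the list of bonds that change, the method and the medium. It had no energy, no length and no charge from the calculation. What can be read off the drawing is this. The reaction is `[Br-:1].CC(C)[S@@+:8](C)[CH3:9]>>[Br:1][CH3:9].CC(C)[S:8]C`. A bromide anion meets a sulfonium cation whose sulfur carries an isopropyl group and two methyl groups. Br1-C9 forms and C9-S8 breaks, so one methyl group passes from sulfur to bromine. What remains are two neutral molecules, `[CH3:9][Br:1]` and `C[S:8]C(C)C`. For naming, partner A is `[Br-:1]`, which bears Br1, and partner B is `CC(C)[S+:8](C)[CH3:9]`, which bears S8 and C9.

The forecaster reasoned that this would be a substitution at a methyl carbon, with bromide coming in opposite to the sulfur. It thought that the open methyl carbon should put nothing in the way of the attack. The forecaster judged bromide to be a soft and rather weak nucleophile toward methyl, but it judged the sulfonium to be an excellent electrophile. It also expected that bringing two well-solvated ions into contact would cost some desolvation. Weighing these, the forecaster expected a barrier of middling height. On geometry, it expected both partial bonds to be clearly stretched beyond their normal lengths at the saddle point. For the look of the transition state, the forecaster's committed guess was that it would be central.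

Now to the computed geometry, starting with the bond to the incoming bromide. The optimised saddle point has Br1-C9 at 2.44 Å at the transition state, against Br1-C9 at 1.97 Å at the product end of the path. On that distance, the blind forecast of 2.50 Å for Br1-C9 at the transition state came out 0.06 Å too long, which counts as a hit. The bond to the departing sulfur starts with C9-S8 at 1.81 Å at the reactant end of the path and the saddle point shows C9-S8 at 2.46 Å at the transition state. The forecast of 2.32 Å for C9-S8 came out 0.14 Å too short, which counts as a hit.

How much bonding is there at those distances? A word on definitions is needed here: charges are IAO charges and bond orders are Wiberg bond orders in the IAO basis, at B3LYP-D3(BJ)/ma-def2-SVP (with p functions on hydrogen). In the calculation Br1-C9 has made 51% of its change in bond order at the transition state, and C9-S8 has made 60% of its change in bond order. Put as one figure, on average the two forming and breaking bonds stand at 55% of their change in bond order. As to where the saddle point lies along the way, the blind forecast that the transition state would be central holds: this is a central transition state.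

The charges tell how the two ions neutralise each other. Bromine goes from a charge of -0.96 e on Br1 at the reactant end of the path to a charge of -0.59 e on Br1 at the transition state. Sulfur carries a charge of 0.71 e on S8 at the reactant end of the path and then a charge of 0.25 e on S8 at the transition state. Counted over the whole fragment, partner A has given up 0.41 e of charge at the transition state.

What remains is the height of the climb, and that needs a convention: the level is ωB97M-V/def2-TZVP//B3LYP-D3(BJ)/ma-def2-SVP (with p functions on hydrogen) in a conductor-like polarizable continuum model of acetonitrile and the energies are given in electronic energy, unless something else is named; a barrier is counted from the separated molecules; the geometries were optimised in that medium too. The cost can be split between bending the partners and letting them interact, and the 0.0 kcal/mol of electronic energy to distort partner A, the 35.5 kcal/mol of electronic energy to distort partner B and the electronic interaction energy of -14.7 kcal/mol between them add up to the barrier of 20.8 kcal/mol in electronic energy above the separated molecules at B3LYP-D3(BJ)/ma-def2-SVP (with p functions on hydrogen) in a conductor-like polarizable continuum model of acetonitrile. That split belongs to the method used for the geometries. The single-point energy on those geometries yields a 25.4 kcal/mol barrier in electronic energy above the separated molecules at ωB97M-V/def2-TZVP//B3LYP-D3(BJ)/ma-def2-SVP (with p functions on hydrogen) in a conductor-like polarizable continuum model of acetonitrile. Set against this figure, the blind forecast of 19.0 kcal/mol for the barrier in electronic energy above the separated molecules at ωB97M-V/def2-TZVP//B3LYP-D3(BJ)/ma-def2-SVP (with p functions on hydrogen) in a conductor-like polarizable continuum model of acetonitrile came out 6.4 kcal/mol too low.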